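The methoxymethyl member is `COC[C:6]1=[CH:1][CH2:9][N:2]=[N:4][C@H:8]1C>>COC/[C:6]([CH:1]=[CH2:9])=[CH:8]/C.[N:2]#[N:4]`, and the isopropyl member is `CC(C)[C:6]1=[CH:1][CH2:9][N:2]=[N:4][C@H:8]1C>>CC(C)/[C:6]([CH:1]=[CH2:9])=[CH:8]/C.[N:2]#[N:4]`. The pair shown is made of two reactions of a single class: from left to right as drawn, a retro-Diels-Alder loss of dinitrogen from a 3,6-dihydropyridazine to a diene each time.

The one change between the two structures is the group on C6: a methoxymethyl group in the methoxymethyl member, an isopropyl group in the isopropyl member. On the left-hand side of each reaction stands a single molecule, a six-membered ring of C6, C1, C9, N2, N4 and C8. On the right-hand side stand two molecules: dinitrogen, made of N2 and N4, and an open-chain diene with the carbon chain C9, C1, C6, C8. In both members the bonds C9-N2 and C8-N4 are gone on the right-hand side, and the ring is open. C9-C1 rises to a double bond, C6-C8 rises to a double bond, C1-C6 drops to a single bond, and N2-N4 rises to a triple bond. The varied group is attached to C6 on each side. C6 is itself an atom whose bonds change: on the left-hand side it is a ring atom next to C8, whose bond to N4 breaks, and on the right-hand side it is an inner carbon of the diene, joined by a double bond to C8 and by a single bond to C1.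

Reaction energies are ranked with their signs, the more negative being the lower, and not ranked at 1.0 kcal/mol or less apart; the four reaction energies are electronic energies, computed for the gas phase; for both members the reaction energy is taken between the separate, relaxed molecules of the two sides, right-hand side less left-hand side; reactants and products keep the structures optimised at B3LYP-D3(BJ)/def2-SVP, at whichever level their energy is computed. At B3LYP/def2-SVP, -35.0 kcal/mol is computed as the reaction energy of the methoxymethyl member, -33.8 kcal/mol as that of the isopropyl member; the two differ by 1.2 kcal/mol, with the methoxymethyl member the lower. The reaction energies at B3LYP-D3(BJ)/def2-SVP are -30.3 kcal/mol (the methoxymethyl member) and -29.4 kcal/mol (the isopropyl member); the two differ by 0.9 kcal/mol: too close to call. The difference, the isopropyl member's reaction energy less the methoxymethyl member's, is what a formal exchange would cost or give: the isopropyl member's reaction forwards together with the methoxymethyl member's backwards. Between B3LYP/def2-SVP and B3LYP-D3(BJ)/def2-SVP the shifts in reaction energy are +4.7 kcal/mol for the methoxymethyl member, +4.4 kcal/mol for the isopropyl member; the difference was +1.2 kcal/mol and becomes +0.9 kcal/mol: a change of 0.3 kcal/mol. The count for this class covers 315 pairs built from 253 reactions: one reaction energy shifts by 4.3 kcal/mol and a pair's difference by 0.4 kcal/mol (median sizes); in eight pairs out of ten the difference changes by 0.9 kcal/mol at most; a lower member can be named at B3LYP/def2-SVP in 237 pairs: at B3LYP-D3(BJ)/def2-SVP the same member is lower in 217, the other in none, and the call is too close in 20; this pair was itself counted. Looking ahead to the next pair of this class, take the difference as it stands at B3LYP/def2-SVP and use that value at B3LYP-D3(BJ)/def2-SVP: eight pairs out of ten stay within 0.9 kcal/mol; in 217 of the 237 ranked pairs the lower member stays the same; single reaction energies are shifted at least twice as much, 4.3 kcal/mol against 0.4 kcal/mol in the median; the counts compare one setting with the other and give no verdict on either level. This pair's own difference changes by 0.3 kcal/mol between the two settings, within the rule's 0.9 kcal/mol; the methoxymethyl member lies lower at B3LYP/def2-SVP, while at B3LYP-D3(BJ)/def2-SVP no lower member can be named.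

How often such an estimate holds was counted on some computed cases of the class; for further cases it may hold less often.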